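How much energy does it take to trade the methyl group of propene for a nitrogen of hydrazine, and how far off was a forecast made from the structures alone?

Let us begin with what the forecaster had. It could see the reaction as drawn, the bonds that change, the level and the medium; it could see no number of the calculation. The reaction is `C=[CH:8][CH3:2].N[NH2:5]>>[CH4:2].C=[CH:8][NH:5]N`. Partner A is `N[NH2:5]`, which bears H5 and N5, and partner B is `C=[CH:8][CH3:2]`, which bears C2 and C8. Read the left side atom by atom. C8 is the inner vinyl carbon, joined by its double bond to a methylene end, and it carries the methyl carbon C2. N5 is a nitrogen of the hydrazine, joined to the second nitrogen, and it carries H5. On the right side, C2 has taken H5 and stands as methane, while C8 carries N5 and keeps its double bond. C2-C8 breaks, N5-H5 breaks, C2-H5 forms and C8-N5 forms. The reacting atoms C2, C8, N5 and H5 make a ring of four atoms at the transition state.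

From there the forecaster went on with nothing but these pictures. The forecaster reasoned that no pi system would help the electrons round this cycle. It thought that C2-C8 would be a strong and unpolarised single bond with no leaving group to stabilise either end. The forecaster argued that this bond would have to stretch before the new bonds could offer compensation. It expected the passage of H5 from N5 to C2 to be geometrically cramped. The amino group beside N5 was thought to offer little help to a hydrogen on its way to carbon. The forecaster reasoned that a favourable reaction energy would pull the transition state toward the reactant side, and that the stretching of C2-C8 would push it back, so that the saddle point should sit in the centre. It expected C2-C8 to be stretched beyond its normal length and C2-H5 to be still quite long, with H5 roughly midway between N5 and C2. The forecaster concluded that the barrier should lie in the range of forbidden four-centre cleavages of carbon-carbon bonds.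

Now to the calculation, one question at a time, starting with the energy. Barriers are counted from the complex of the two partners; unless something else is named they are given in electronic energy, in the gas phase, at ωB97M-V/def2-TZVP//B3LYP-D3(BJ)/def2-SVP. For the separated molecules, the calculation gives a barrier in electronic energy above the separated molecules at B3LYP-D3(BJ)/def2-SVP in the gas phase that comes to 77.6 kcal/mol. And how is that divided between the partners? The 4.9 kcal/mol of electronic energy to distort partner A, the 102.7 kcal/mol of electronic energy to distort partner B and the electronic interaction energy of -30.0 kcal/mol between them add up to the barrier of 77.6 kcal/mol in electronic energy above the separated molecules at B3LYP-D3(BJ)/def2-SVP in the gas phase. The main number of this answer is a barrier in electronic energy above the complex of the two partners at ωB97M-V/def2-TZVP//B3LYP-D3(BJ)/def2-SVP in the gas phase that comes to 87.5 kcal/mol. The blind forecast of 76.0 kcal/mol for the barrier in electronic energy above the complex of the two partners at ωB97M-V/def2-TZVP//B3LYP-D3(BJ)/def2-SVP in the gas phase lies 11.5 kcal/mol under the calculated value.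

Next comes the geometry, bond by bond. Take the carbon-carbon bond: the optimised structures have C2-C8 measuring 1.50 Å at the reactant end of the path and C2-C8 measuring 2.32 Å at the transition state. The forecast of 2.10 Å for C2-C8 is 0.22 Å shorter than the calculated value. Turn then to the carbon-hydrogen bond, where the computed path holds C2-H5 measuring 1.10 Å at the product end of the path and C2-H5 measuring 1.95 Å at the transition state. The forecast of 1.45 Å for C2-H5 is 0.50 Å shorter than the calculated value. The new bond at the nitrogen shows C8-N5 measuring 1.48 Å and C8-N5 measuring 1.39 Å at the product end of the path. The bond that carried H5 shows N5-H5 measuring 1.02 Å at the reactant end of the path and N5-H5 measuring 1.06 Å at the transition state. So H5 is still close to N5 there, not roughly midway between N5 and C2 as the forecaster expected.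

What about the electrons? To follow them, note that charges are IAO charges and bond orders are Wiberg bond orders in the IAO basis, at B3LYP-D3(BJ)/def2-SVP. Between the partners, partner A has given up 0.53 e of charge at the transition state, and partner B has taken up 0.53 e of charge at the transition state. The nitrogen of the new bond carries a charge of -0.45 e on N5 at the reactant end of the path and a charge of -0.11 e on N5 at the transition state. The methyl carbon carries a charge of -0.40 e on C2 at the reactant end of the path and a charge of -0.75 e on C2 at the transition state.

That leaves one question: where on the path does the saddle point stand? Look at each bond in turn. C8-N5 stands at 81% of its change in bond order, and C2-C8 stands at 69% of its change in bond order. For the two bonds of H5, N5-H5 stands at 22% of its change in bond order, and C2-H5 stands at 12% of its change in bond order. For the saddle point as a whole, the four forming and breaking bonds have made 46% of their change in bond order on average. The blind forecast that the transition state would be central holds: the saddle point is central.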